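`FC(F)(F)O[C@H:9]1[CH:2]=[CH:3][S:8]1`

A trifluoromethoxy group sits on C9, which also carries one hydrogen and is a stereocentre as drawn. C9 is bonded to S8 and C2 in a four-membered ring; C3-C2 is the ring's double bond, and S8 is joined to C3 by a single bond. The step as drawn: `FC(F)(F)O[C@H:9]1[CH:2]=[CH:3][S:8]1>>FC(F)(F)O/[CH:9]=[CH:2]/[CH:3]=[S:8]`. The step drawn here, read from left to right, is a four-electron ring opening of a 2H-thiete. S8-C9 breaks and the ring opens. C2-C9 rises to a double bond, C3-C2 drops to a single bond, and S8-C3 rises to a double bond. The product is an open chain, drawn trans about C2-C9: C9 now bears the trifluoromethoxy group, one hydrogen and C2 alone, and C3 ends the chain as a thioaldehyde carbon with S8 as its terminal atom. Gas phase, electronic energies, barriers from the reactant at its lowest located minimum; the geometries come from B3LYP-D3(BJ)/def2-SVP. The barrier of this step: 13.9 kcal/mol at B3LYP-D3(BJ)/def2-SVP; 20.6 kcal/mol at ωB97M-V/def2-TZVP; the move, +6.7 kcal/mol. The moves of 106 steps computed alike in its class have the median +6.3 kcal/mol; between +5.5 kcal/mol and +7.8 kcal/mol fall eight of ten moves: this step lies inside that span. What carries over to a next step computed alike is the barrier at B3LYP-D3(BJ)/def2-SVP plus the class's median, with an allowance of 1.5 kcal/mol, as an estimate of the barrier at ωB97M-V/def2-TZVP: of the steps counted, eight of ten or more bear that out. With no median added, this step's two barriers, 13.9 kcal/mol and 20.6 kcal/mol, are 6.7 kcal/mol apart; with the median added the sum reads 20.2 kcal/mol and misses by 0.4 kcal/mol: within the allowance. This step is one of the 106 steps counted.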